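Which groups sit on the reacting atoms in `C1COC([C:4]([CH:9]=[CH2:1])=[N+:5]=[N-:3])O1>>C1COC([C:4]2=[CH:9][CH2:1][N:3]=[N:5]2)O1`?

As drawn, from left to right, this step is a 1,5-electrocyclisation of a vinyldiazo compound to a 3H-pyrazole.

C4 bears no hydrogen. Its three neighbours are N5, C9 and the acetal carbon of a cyclic acetal. That acetal is a dioxolane ring: five-membered, with two oxygens, both bonded to one ring carbon, and that carbon bears one hydrogen and the rest of the molecule. On the other side of C4 lie the diazo group and the vinyl group.

Which atoms stand at the ends of the reacting chain? The chain has five atoms: N3, N5, C4, C9 and C1. N3 is the end of the diazo group and is drawn with a formal negative charge; N5, bonded to it, is drawn with a formal positive charge. C1 is the methylene end of the vinyl group, with two hydrogens, and it is double-bonded to C9, which bears one hydrogen.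

Which bonds change? C1-N3 forms and joins the two ends of the chain. C9-C4 rises to a double bond. C1-C9 drops to a single bond, and so does C4-N5. The link between N5 and N3 is drawn double on both sides of the arrow. No hydrogen changes place, and the dioxolane ring stays intact.

What is new in the product? It holds a new five-membered ring with two adjacent nitrogens. C1 now bears N3 and its two hydrogens, C9 its one hydrogen, and C4 the dioxolane ring, with no formal charge on any atom.

Both barriers are electronic energies in the gas phase, counted from the reactant at its lowest located minimum, on geometries from B3LYP-D3(BJ)/def2-SVP.

At M06-2X/def2-TZVP this step's barrier is 29.7 kcal/mol, at ωB97M-V/def2-TZVP 25.9 kcal/mol: a move by -3.8 kcal/mol. Its class, 54 steps computed alike, has a median of -3.4 kcal/mol for that change, with eight of ten from -3.8 kcal/mol to -3.0 kcal/mol: this step lies at the lower edge of that span. A next step of this class computed alike: its barrier at M06-2X/def2-TZVP plus the class's median, give or take 0.4 kcal/mol, is what to expect at ωB97M-V/def2-TZVP: it held in eight of ten or more of these steps. This step's own sum, 26.3 kcal/mol, misses its barrier at ωB97M-V/def2-TZVP by 0.4 kcal/mol: within the allowance.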